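`CO[C:2]1=[N:9][C@H:3](C2OCCO2)[CH2:5]1>>CO[C:2](/[N:9]=[CH:3]/C1OCCO1)=[CH2:5]`

`CO[C:2]1=[N:9][C@@H:3](C(=O)N(C)C)[CH2:5]1>>CO[C:2](/[N:9]=[CH:3]/C(=O)N(C)C)=[CH2:5]`

The two reactions drawn here belong to one class: read from left to right, each is a four-electron ring opening of a 1-azetine.

Same in the 1,3-dioxolan-2-yl member and the dimethylcarbamoyl member: the reactant is a four-membered ring with one nitrogen in it and one carbon-nitrogen double bond. Ring atoms in order: C2, N9, C3, C5. C2 carries the methoxy group and is double-bonded to N9, C5 is a methylene, and C3 carries one hydrogen plus the group that varies. In both reactions C5-C3 breaks and the ring opens. In the same step, C5-C2 rises to a double bond, N9-C3 rises to a double bond, and C2-N9 drops to a single bond.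

The one change is the group on C3, so it sits directly on a reacting atom: C3 is an end of the breaking bond and an end of the new double bond to N9. In the 1,3-dioxolan-2-yl member that group is a saturated five-membered ring with two oxygens, attached through the carbon between them. In the dimethylcarbamoyl member it is a carbonyl carbon bonded to C3 and carrying a dimethylamino nitrogen. Each product is an open chain: methylene C5, double-bonded to C2, which keeps its methoxy group; C2 singly bonded to N9; N9 double-bonded to C3, which keeps its hydrogen and the group.

Each structure is optimised at B3LYP-D3(BJ)/def2-SVP, and the harmonic frequencies are computed on it at the same level; for either member a barrier is the height above the reactant at its lowest located minimum; the numbers compared are barriers at B3LYP-D3(BJ)/def2-SVP in the gas phase; gaps of 1.0 kcal/mol or less are left uncalled; for the free energies every molecule counts as an ideal gas at 1 atm and 298.15 K. In electronic energy, the 1,3-dioxolan-2-yl member has a barrier of 38.1 kcal/mol and the dimethylcarbamoyl member one of 37.1 kcal/mol, a gap of 1.0 kcal/mol: too close to call. For the 1,3-dioxolan-2-yl member the barrier in free energy is 35.6 kcal/mol, for the dimethylcarbamoyl member it is 34.3 kcal/mol; the dimethylcarbamoyl member's is the lower by 1.3 kcal/mol. The change from electronic energy to free energy moves the 1,3-dioxolan-2-yl member's barrier by -2.5 kcal/mol and the dimethylcarbamoyl member's by -2.8 kcal/mol; the dimethylcarbamoyl member's barrier less the 1,3-dioxolan-2-yl member's makes a gap of -1.0 kcal/mol before the change and of -1.3 kcal/mol after, a move of 0.3 kcal/mol. Over 399 counted pairs, made of 336 reactions of this class, by size, the median move is 1.6 kcal/mol for a barrier and 0.3 kcal/mol for a gap, and eight gaps of ten move by 0.7 kcal/mol or less; the order that is called in electronic energy, in 266 pairs, stands in free energy in 251, is turned round in none and is too close to call in 15; the count holds this pair too. For a further pair of this class, the gap in free energy is estimated as the gap in electronic energy, plus or minus 0.7 kcal/mol in eight cases of ten; a barrier by itself moves by 1.6 kcal/mol in the median, at least twice as far as a gap (0.3 kcal/mol); how true the harmonic treatment is lies outside these numbers. With 0.3 kcal/mol, the move of this pair's gap lies within the 0.7 kcal/mol that eight of ten keep; the order of the two is too close to call in electronic energy and called in free energy, with the dimethylcarbamoyl member the lower.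

How often such an estimate holds was counted on some computed cases of the class; for further cases it may hold less often.

On the same geometries the more reliable ωB97M-V/def2-TZVP gives electronic barriers of 41.4 kcal/mol for the 1,3-dioxolan-2-yl member and 42.8 kcal/mol for the dimethylcarbamoyl member. By those values the 1,3-dioxolan-2-yl member has the lower barrier. In free energy, by the same corrections as above, they become 38.9 kcal/mol for the 1,3-dioxolan-2-yl member and 40.0 kcal/mol for the dimethylcarbamoyl member, so there the 1,3-dioxolan-2-yl member has the lower barrier, the reverse of the order found above.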